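Which bonds have to be made and broken, named by their atom labels, in `C[Si](C)(C)O[C:6]1=[CH:4][CH2:1]C[CH2:5]1>>C[Si](C)(C)O[C:6]1=[CH:5]C[CH:1]=[CH:4]1.[H][H]`? As drawn, from left to right, this step is a loss of dihydrogen from a five-membered ring (a 1,4-elimination across the ring).

H1-H5 is the one bond that forms, and H1-C1 and C5-H5 are the two that break. The two hydrogens depart as one molecule of dihydrogen, the second product. Three carbon-carbon bonds of the ring change as well: C1-C4 rises to a double bond, C6-C5 rises to a double bond, and C4-C6 drops to a single bond.

What is the reactant? It is a five-membered ring of carbon atoms with one double bond, drawn between C6 and C4. C6 carries a trimethylsilyloxy group, an oxygen joined to a silicon that bears three methyl groups. C4 bears one hydrogen. The other three ring atoms are C1, C5 and an unlabelled methylene carbon that stands between them.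

What sits at the two carbons that give up hydrogen? C1 is a methylene carbon, bonded to C4 and to the unlabelled carbon, and H1 is one of its two hydrogens. C5 is also a methylene carbon, bonded to C6 and to the unlabelled carbon, and H5 is one of its two hydrogens.

What is new in the ring product? It is a cyclopentadiene with its double bonds at C1-C4 and C6-C5. C1, C4 and C5 each bear one hydrogen, and C6 keeps the trimethylsilyloxy group.

The geometries come from B3LYP-D3(BJ)/def2-SVP; the barriers, electronic energies in the gas phase, count from the reactant at its lowest located minimum. This step's barrier is 62.1 kcal/mol at B3LYP-D3(BJ)/def2-SVP and 66.0 kcal/mol at ωB97M-V/def2-TZVP: it moves by +3.9 kcal/mol. The 149 steps of its class computed alike show +2.8 kcal/mol in the median for that change, eight of ten between +2.2 kcal/mol and +3.6 kcal/mol: this step lies over the upper end of that span. For a next step of this class computed alike: add the class's median to the barrier at B3LYP-D3(BJ)/def2-SVP and allow for 0.8 kcal/mol: so near the sum came to the barrier at ωB97M-V/def2-TZVP in eight of ten or more of these steps. Tried on this step: 64.9 kcal/mol expected, 66.0 kcal/mol found at ωB97M-V/def2-TZVP: off by 1.1 kcal/mol, outside the allowance.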